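On the ring of `C[c:10]1[n:5][cH:6][cH:3][n:9][n:8]1`, C10 carries a methyl group and stands between N5 and N8, while C3 carries a hydrogen and stands between C6 and N9. In `CN(C)C(=O)[CH:4]=[CH2:7]`, C4 carries the dimethylamide group and C7 is the methylene end of the double bond. The step as drawn is `C[c:10]1[n:5][cH:6][cH:3][n:9][n:8]1.CN(C)C(=O)[CH:4]=[CH2:7]>>CN(C)C(=O)[C@@H:4]1[C@:10]2(C)[N:5]=[CH:6][C@@H:3]([N:9]=[N:8]2)[CH2:7]1`.

The step drawn here, read from left to right, is a Diels-Alder reaction of an azine with an alkene.

Two bonds form, C10-C4 and C3-C7. C4-C7 drops to a single bond, and N5-C6 and N8-N9 gain double-bond character.

From the structures alone, the forecaster reasoned that three ring nitrogens and a conjugated amide carbonyl would leave both partners short of electrons. It thought that such a pair would lack the matching that lowers a barrier, and it expected the ring's lost stabilisation to add to the climb. It guessed a figure for the barrier from these two points. The forecaster reasoned that C3-C7 would join a ring carbon bearing hydrogen to the unsubstituted alkene end, and that C10-C4 would join two substituted carbons. It expected C3-C7 to change before C10-C4. It concluded that the path would run in a single stage and pass through no zwitterion. Heavy distortion of the ring and a reaction with no strong energy release should put the transition state near the middle of the path.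

Now to the calculation. In what follows, energies are given in electronic energy at B3LYP-D3(BJ)/def2-SVP in the gas phase, unless something else is named, and a barrier is counted from the complex of the two partners. Bond orders are Wiberg bond orders in the IAO basis.

Look at C10-C4 and C3-C7 on the way up: at 3% of the stretch of the path in which the bonds change the electronic energy at B3LYP-D3(BJ)/def2-SVP in the gas phase is 8.1 kcal/mol above the complex of the two partners, with C10-C4 at 2.70 Å (bond order 0.05), C3-C7 at 2.55 Å (0.07).

Where does the transition state lie? The transition state lies at 52% of the stretch of the path in which the bonds change. How far have the two forming bonds come by then? The blind forecast that the transition state would be central holds: the two forming bonds have made 43% of their change in bond order at the transition state, on average: by that measure (under 40% early, over 60% late) it is central; where it lies on the way, in per cent of the stretch, is another measure.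

How high is the barrier? The calculation gives a barrier in electronic energy above the complex of the two partners at ωB97M-V/def2-TZVP//B3LYP-D3(BJ)/def2-SVP in the gas phase that comes to 23.7 kcal/mol. The path itself has a barrier in electronic energy above the complex of the two partners at B3LYP-D3(BJ)/def2-SVP in the gas phase that comes to 21.5 kcal/mol. The blind forecast of 28.0 kcal/mol for the barrier in electronic energy above the complex of the two partners at B3LYP-D3(BJ)/def2-SVP in the gas phase lies 6.5 kcal/mol over the calculated value.

Do C3-C7 and C10-C4 change together or one after the other? C3-C7 is half changed at 51% of the stretch of the path in which the bonds change, and C10-C4 is half changed at 63% of that stretch. The blind forecast that C3-C7 would change before C10-C4 along the path has the numbers leaning in its favour: they put C3-C7 ahead, though not by enough on every measure for a firm call.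

The forecast that the path would run in one stage holds: the path runs in one stage.

Now C10-C4 and C3-C7 once more, on the way down: at 97% of the stretch of the path in which the bonds change the electronic energy at B3LYP-D3(BJ)/def2-SVP in the gas phase is 0.8 kcal/mol above the complex of the two partners, with C10-C4 at 1.78 Å (bond order 0.81), C3-C7 at 1.58 Å (0.92).

The point at 97% of that stretch is not the path's end: its energy stands 6.1 kcal/mol above the minimum at the product end of the path. The step comes out with a -5.3 kcal/mol reaction energy in electronic energy between the minima at the two ends of the path at B3LYP-D3(BJ)/def2-SVP in the gas phase. This step's reaction energy is better taken from ωB97M-V/def2-TZVP, which on the same geometries gives -11.0 kcal/mol.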